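Trimethylsilyl member: `C[Si](C)(C)[CH2:4]/[CH:2]=[CH:5]\[CH:7]=[CH2:9]>>C[Si](C)(C)/[CH:4]=[CH:2]/[CH:5]=[CH:7]\[CH3:9]`

Phenyl member: `c1ccc([CH2:4]/[CH:2]=[CH:5]\[CH:7]=[CH2:9])cc1>>c1ccc(/[CH:4]=[CH:2]/[CH:5]=[CH:7]\[CH3:9])cc1`

The two reactions shown share their class: either one, taken from left to right as drawn, is a [1,5]-sigmatropic hydrogen shift.

One change separates the trimethylsilyl member from the phenyl member: the group on C4, which is trimethylsilyl, bonded through its silicon atom, in the one, and phenyl, bonded through a ring carbon, in the other. The rest of the account goes for both members, so I write it once. Left-hand side: an open chain of five carbons in the order C4, C2, C5, C7, C9, with two double bonds and a saturated carbon at C4, which bears H4 and the group; C9 is a methylene end. Right-hand side: those five carbons with two double bonds in new places and a saturated carbon at C9, now a methyl end that bears the former H4. The H4-C9 bond forms and the H4-C4 bond breaks. C4-C2 and C5-C7 each rise to a double bond. C2-C5 and C7-C9 each drop to a single bond. The group sits directly on an atom whose bonds change, C4, on both sides. On the left-hand side it shares that carbon with H4; on the right-hand side that carbon is one end of the C4-C2 double bond. C9 is at the opposite end of the chain from the group.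

The level B3LYP-D3(BJ)/def2-SVP and electronic energy are common to the four reaction energies; a difference of 1.0 kcal/mol or less is too close to call; above that, the lower reaction energy is the more negative or less positive one; either member's reaction energy is a difference between the reactant and the product, each at its lowest located minimum: right-hand side less left-hand side; the same structures, those optimised in the gas phase, are used in both media.

In the gas phase the trimethylsilyl member shows a reaction energy of -0.6 kcal/mol, the phenyl member one of -7.4 kcal/mol; the difference comes to 6.8 kcal/mol, and the lower value belongs to the phenyl member.

In a conductor-like polarizable continuum model of toluene the reaction energy of the trimethylsilyl member is -0.4 kcal/mol and that of the phenyl member -7.5 kcal/mol: the phenyl member is lower in reaction energy by 7.1 kcal/mol.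

The phenyl member's reaction energy less the trimethylsilyl member's equals the energy of an exchange on paper, in which the phenyl member's reaction runs forwards and the trimethylsilyl member's backwards.

The step from the gas phase to the conductor-like model of toluene changes the reaction energy of the trimethylsilyl member by +0.2 kcal/mol and that of the phenyl member by -0.1 kcal/mol; with its sign, the difference is -6.8 kcal/mol before and -7.1 kcal/mol after the change, 0.3 kcal/mol apart.

The count for this class covers 146 pairs built from 105 reactions: 0.2 kcal/mol is the median size of a difference's change, 0.2 kcal/mol that of a reaction energy's shift; in eight pairs out of ten the change is 0.4 kcal/mol or less; for the 81 pairs that can be ranked in the gas phase, the ranking in the conductor-like model of toluene is the same in 71, reversed in none and too close to call in 10; that count includes this pair.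

Given a further pair from this class, take the difference in the conductor-like model of toluene to be its value in the gas phase: within 0.4 kcal/mol of that value eight times out of ten; the ranking is kept in 71 of 81 ranked pairs; single reaction energies are shifted no more than differences in this class: 0.2 kcal/mol against 0.2 kcal/mol in the median; what is measured is the change of medium, not the error of the continuum model.

This pair: a change of 0.3 kcal/mol in the difference, within the 0.4 kcal/mol that covers eight pairs in ten; in the gas phase as in the conductor-like model of toluene, the lower reaction energy belongs to the phenyl member.

How often such an estimate holds was counted on some computed cases of the class; for further cases it may hold less often.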